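Which bond forms in `c1cc(cc2c1nc(Sc1ccc(cc1)C)c([CH:2]=[O:3])c2)C.c1cccc(c1)N1[C:8]N2CCCC2=N1.CO>>c1c2c(cc([C@@H:2]([O-:3])[c:8]3[n+](-c4ccccc4)nc4n3CCC4)c(n2)Sc2ccc(cc2)C)cc(C)c1.CO`, what does the transition state look like, and how high does the barrier lie?

The reacting carbon C2 of the substrate is an aldehyde carbon. It carries O3 and one hydrogen, and it sits on a quinoline ring whose neighbouring ring carbon bears a sulfur atom with a tolyl ring on it. The other reacting carbon, C8, is the carbene centre of the phenyltriazolylidene. It stands between two ring nitrogens, one bearing the phenyl group and the other shared with the fused saturated ring. The methanol is drawn unchanged on both sides. One bond forms, C2-C8, and none is drawn to break. C2-O3 drops to a single bond. In the product O3 bears a negative charge and the ring around C8 a positive one. What happens here is an addition of an N-heterocyclic carbene to an aldehyde, with methanol beside the oxygen.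

The forecaster pictured the lone pair on C8 attacking C2. It thought the triazole nitrogens would make the carbene less nucleophilic than an imidazole-derived one. It expected the ring nitrogen of the quinoline to activate the aldehyde. The forecaster reasoned that separating charge into an alkoxide and a triazolium would be costly in the gas phase. It reasoned that the methanol would recover part of that cost, and that the close contact of the oppositely charged ends would help too. The forecaster concluded that the adduct would be only weakly stabilised. It argued that the weak driving force should rule out a very early geometry. It expected the forming bond to remain stretched compared with a finished single bond.

What does the saddle point look like? Wiberg bond orders stem from GFN2-xTB. The optimised structure shows a C2-C8 distance of 2.03 Å at the saddle, against a C2-C8 distance of 1.53 Å in the path's last minimum. The blind forecast of 2.05 Å for C2-C8 in the transition structure is 0.02 Å longer than the calculated value. Both bonds on the reacting carbon can be read at the saddle point, which carries a C2-C8 bond order of 0.39 and a C2-O3 bond order of 1.54.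

That leaves the energies. Energies and geometries stem from a neural network potential, OrbMol v2. The potential stands in for ωB97M-V/def2-TZVPD. Every electronic energy includes a correction from a small network trained on similar steps at the potential's target DFT level. Gas-phase electronic energy is meant, measured from the starting minimum; at the start of the path the molecules form a single complex. The step has a barrier of 5.4 kcal/mol. On the height of the step, the blind forecast of 9.0 kcal/mol for the barrier lies 3.6 kcal/mol over the calculated value. For the energy balance, the calculation yields a -5.7 kcal/mol reaction energy, between the minima at either end, where the products stay together as one complex. The start is one located arrangement of the partners, in one conformer, which need not be the lowest. The drawing leaves out a hydrogen bond from a hydroxyl hydrogen of the methanol to O3, present at all three points.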